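Which bonds form and which break in the step you see here? `CC(C)Cc1c([C:3]([C@@H]2CCCN2)=[O:7])ccnc1OCC(N)=O.[IrH+:1]<-1<-2<-3<-45(<-[NH2:5]CC[N:4]5S(c5ccc(cc5)C)(=O)=O)<-[c]5(C)[c]1([c-]2(C)[c]3([c]54C)C)C>>CC(C)Cc1c([C@H:3]([C@@H]2CCCN2)[OH:7])ccnc1OCC(N)=O.[Ir+:1]1<-2<-3<-4<-5([N:4](S(c6ccc(C)cc6)(=O)=O)CC[NH:5]1)<-[c]1(C)[c-]2([c]3([c]4(C)[c]51C)C)C`. As the drawing has it, C3-H1 and O7-H5 form, and Ir1-H1 and N5-H5 break. What happens here is the reduction of a carbonyl group by an iridium hydride and the amine bound beside it. What sits on the metal? The ligands of Ir1 at the start include pentamethylcyclopentadienyl and a tosylated ethylenediamine. Ir1 also holds the hydride H1, and N5, its amine nitrogen, carries H5. The other partner is a ketone: C3 carries O7, a pyrrolidine ring and a pyridine ring, and that pyridine ring also bears an isobutyl group and an ether chain ending in an amide. A neural network potential named OrbMol v2 supplied the geometries and energies. The whole is neutral, as the charges drawn on the metal and on its ring cancel. The two molecules lie together as one complex at the start and at the end. The aromatic ring on C3 faces the ring ligand of Ir1, and the opposite arrangement was not computed.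

The forecaster saw the structures, the type of step, the method and a remark on the start, and no number. The forecaster reasoned that the hydride on Ir1 would pass to C3 while H5 on N5 was drawn toward O7, in one concerted but strongly uneven event led by the hydride, with H5 still mostly on N5 at the transition state. It judged that the electron-rich ring ligand made the hydride a good donor, and it expected the sulfonyl group to steady N4, which it mistook for the developing amide nitrogen; N4 is already deprotonated at the start, and the new amide develops at N5. It reasoned that the electron-poor pyridine ring activated C3, while the isobutyl group turned the carbonyl out of conjugation and crowded C3, and the neighbouring saturated ring added bulk. It also allowed that the free ring amine might interact with O7 or H5, and that the alcohol at the end might hold on to the amide nitrogen. It expected a modest barrier, as the start was a bound form with no entropy penalty and a hydrogen bond to O7 partly offset the cost of charge separation. It judged the whole step slightly uphill, the new carbon-hydrogen and oxygen-hydrogen bonds almost paying for the metal hydride and the nitrogen-hydrogen bond lost. It pictured a fairly late hydride transfer, with Ir1-H1 stretched only modestly.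

OrbMol v2 aims to copy ωB97M-V/def2-TZVPD; a small network taught at that level on similar steps corrected its electronic energies. Zero-point energy is missing from the electronic energies, and a hydrogen moves in this step. Energies are gas-phase electronic energy, counted from the starting form. The step climbs to a saddle point 17.3 kcal/mol above the start. Just one starting conformer and arrangement of the partners was followed. The guess of 10.5 kcal/mol for the barrier turned out 6.8 kcal/mol too low. The step ends 1.5 kcal/mol above its start, and that leaves an activation barrier of 15.8 kcal/mol for the way back. The guess of 3.0 kcal/mol for end minus start turned out 1.5 kcal/mol too high.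

What becomes of H1? At the transition state the hydride lies nearer to carbon than to the metal but still bridges both, and the proton is on the move. Ir1-H1 passes from 1.60 Å in the reactant form to 1.97 Å in the transition state. The guess for Ir1-H1 in the transition structure, 1.73 Å, came out 0.24 Å too short. At the saddle point C3-H1 is 1.24 Å, in the product form 1.10 Å. The guess for C3-H1 at the saddle, 1.58 Å, ended up 0.34 Å too long. The angle Ir1-H1-C3 is 148° at the saddle. And the proton H5? In the reactant form N5-H5 is 1.02 Å, at the saddle point 1.14 Å. O7-H5 is 0.97 Å in the product form. No length is given for O7-H5 at the saddle point, where the method is less sure. What about the bonds that stay? O7-C3 measures 1.32 Å in the transition state, against 1.22 Å in the reactant form and 1.41 Å in the product form. Ir1-N5 comes to 2.10 Å at the saddle point, against 2.15 Å in the reactant form and 1.94 Å in the product form. Ir1-N4 is 2.14 Å in the reactant form, 2.10 Å at the transition state and 2.05 Å in the product form.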